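Bonds to make and break, read off `[N-:4]=[N+:2]=[O:6].COC(=O)[C:5](CO)=[CH2:1]>>COC(=O)[C@@:5]1(CO)[N:4]=[N:2][O:6][CH2:1]1`.

As drawn, from left to right, this step is a 1,3-dipolar cycloaddition of nitrous oxide to an alkene.

Two bonds are new on the product side: O6-C1 and N4-C5. No bond breaks as drawn. O6-N2 drops to a single bond, and C1-C5 drops to a single bond.

Nitrous oxide is a chain of three atoms, N4 to N2 to O6, drawn with two double bonds, a formal negative charge on N4 and a formal positive charge on N2. O6 carries no formal charge. The other molecule is an alkene with its double bond between C1 and C5. C1 is a methylene end with two hydrogens. C5 carries a methyl ester group, attached through its carbonyl carbon, and a hydroxymethyl group.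

The product is one neutral molecule with a five-membered ring, running C5, N4, N2, O6, C1 and back to C5. The formal charges of nitrous oxide are gone there, and N4-N2 is drawn as the ring's one double bond. C5 now has four different partners: N4, C1, the ester carbon and the hydroxymethyl carbon. The product is drawn as one enantiomer at that centre.

One set of geometries, optimised at B3LYP-D3(BJ)/def2-SVP, serves both levels; all energies are electronic energies in the gas phase; a reaction energy is the difference between the separate, relaxed molecules of the two sides. From B3LYP-D3(BJ)/def2-SVP to B3LYP-D3(BJ)/def2-TZVP this step's reaction energy goes from -5.4 kcal/mol to -0.6 kcal/mol: a shift of +4.8 kcal/mol. Among the 152 steps counted for this class, the median shift is +4.0 kcal/mol, with eight of ten between +3.4 kcal/mol and +4.7 kcal/mol; among those counted, this step lies over that span. With a further step of this class in hand, the estimate of the reaction energy at B3LYP-D3(BJ)/def2-TZVP is the value at B3LYP-D3(BJ)/def2-SVP plus 4.0 kcal/mol, usually to within 0.7 kcal/mol, as far as that span reaches from the median; the margin tells how well the one level can stand in for the other in this class, not how accurate either is. Worked on this step, -5.4 kcal/mol plus 4.0 kcal/mol makes -1.4 kcal/mol; the value computed at B3LYP-D3(BJ)/def2-TZVP is -0.6 kcal/mol; the difference, 0.8 kcal/mol, is outside the margin.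

How often such an estimate holds was counted on some computed cases of the class; for further cases it may hold less often.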